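Student: If I swap the group on the ring nitrogen, how high does the barrier for this proton shift come out in each case?

Tutor: Start with the drawings. The carbamoyl member is `NC(=O)[N:4]1C[CH2:8]1>>NC(=O)[NH+:4]1C[CH-:8]1` and the cyclopropyl member is `C1CC1[N:4]1C[CH2:8]1>>C1CC1[NH+:4]1C[CH-:8]1`. Each reactant holds a three-membered ring made of one nitrogen and two carbons. In both, C8-H8 breaks and N4-H8 forms, and the product is drawn with a positive formal charge on N4 and a negative one on C8. The group that varies sits directly on N4, an atom that gets a new bond. It is one atom away from C8.

Now to what one would expect from the structures alone. The forecaster reasoned that the transition state would already carry charge of the product's kind on N4 and C8. It reasoned that the carbamoyl group would pull the lone pair of the nitrogen toward its carbonyl oxygen, and that N4 would then accept a proton poorly. A positive charge next to a carbonyl carbon was expected to be costly. The forecaster thought that the carbanion end would feel the swap hardly at all. The cyclopropyl group was expected to leave the lone pair free and to tolerate the charge. The forecaster therefore expected the cyclopropyl member to have the lower barrier, with a gap that should be damped by the constrained and only partly charged geometry.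

A word on conventions: barriers are counted from the minimum at the reactant end of the path; unless something else is named they are given in electronic energy, in the gas phase, at ωB97M-V/def2-TZVP//B3LYP-D3(BJ)/def2-SVP. On the order of the two, the blind forecast that the cyclopropyl member would have the lower barrier holds: the barrier in electronic energy above the minimum at the reactant end of the path at ωB97M-V/def2-TZVP//B3LYP-D3(BJ)/def2-SVP in the gas phase for the carbamoyl member, 69.7 kcal/mol, is higher than that for the cyclopropyl member, 67.6 kcal/mol. In the calculation, the barrier in electronic energy above the minimum at the reactant end of the path at ωB97M-V/def2-TZVP//B3LYP-D3(BJ)/def2-SVP in the gas phase of the carbamoyl member lies 2.1 kcal/mol above that of the cyclopropyl member. The blind forecast of 7.0 kcal/mol for the gap by which the cyclopropyl member would lie below the other, both barriers taken in electronic energy above the minimum at the reactant end of the path at ωB97M-V/def2-TZVP//B3LYP-D3(BJ)/def2-SVP in the gas phase, came out 4.9 kcal/mol too large.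

Next, the saddle points themselves. Here the bond orders are of Wiberg's kind, in the IAO basis, at B3LYP-D3(BJ)/def2-SVP. For the bond to the substituted atom and for the one that is given up, the two members are about the same in the N4-H8 distance, the C8-H8 distance, the share of its change in bond order that N4-H8 has made and the share of its change in bond order that C8-H8 has made, all at the transition state. As for the place on the path, the transition state is late in both members. Where the step ends is the remaining question, and the computed ylides answer it: the reaction energy in electronic energy between the minima at the two ends of the path at ωB97M-V/def2-TZVP//B3LYP-D3(BJ)/def2-SVP in the gas phase for the cyclopropyl member, 53.1 kcal/mol, is lower than that for the carbamoyl member, 57.1 kcal/mol.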